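Student: How far does the barrier of this rearrangement depend on the level at which it is evaluated?

Tutor: Begin with the ring of atoms in which the bonds change. In `CC(C)(C)/[CH:5]=[CH:1]/[O:7][CH2:6]/[CH:2]=[CH:3]/C` the six reacting atoms form a chain: C5, C1, O7, C6, C2, C3. C5 and C1 share a double bond, C1 is joined to O7, O7 to the methylene carbon C6, and C6 to C2, which shares a double bond with C3. The tert-butyl group stands on C5 and a methyl group on C3. At the saddle point these atoms form a ring of six atoms, in the chair shape. Read round that ring with the product `CC(C)(C)[C@@H:5]([C@H:3](C)[CH:2]=[CH2:6])[CH:1]=[O:7]` beside it. C5-C3 forms. O7-C6 breaks. C1-O7 rises to a double bond, which gives the aldehyde, and C6-C2 rises to a double bond, which gives the vinyl end. C5-C1 drops to a single bond, and C2-C3 drops to a single bond. One bond forms, one breaks, and C5 and C3 become stereocentres.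

The saddle point and the minima on both sides were optimised at B3LYP-D3(BJ)/def2-SVP in the gas phase; every other level is a single point on those structures. How high is the barrier at the geometry's own level? What does each other level give for it, and for the reaction energy? Before any energy, the convention: energies are given in electronic energy at B3LYP-D3(BJ)/def2-SVP in the gas phase, unless something else is named, and a barrier is counted from the reactant at its lowest located minimum.

For the climb to the chair, the calculation finds a 30.1 kcal/mol barrier in electronic energy above the reactant at its lowest located minimum at B3LYP-D3(BJ)/def2-SVP in the gas phase. Across the step stands a reaction energy in electronic energy between the separate, relaxed molecules of the two sides at B3LYP-D3(BJ)/def2-SVP in the gas phase that comes to -10.8 kcal/mol.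

Next, the level with the same functional name and another basis set. Here the rearrangement has a 28.0 kcal/mol barrier in electronic energy above the reactant at its lowest located minimum at B3LYP-D3(BJ)/6-31G(d)//B3LYP-D3(BJ)/def2-SVP in the gas phase. As for the shift, in electronic energy in the gas phase, the change from B3LYP-D3(BJ)/def2-SVP to B3LYP-D3(BJ)/6-31G(d)//B3LYP-D3(BJ)/def2-SVP lowers the barrier, counted from the reactant at its lowest located minimum, by 2.2 kcal/mol. The aldehyde side comes with a reaction energy in electronic energy between the separate, relaxed molecules of the two sides at B3LYP-D3(BJ)/6-31G(d)//B3LYP-D3(BJ)/def2-SVP in the gas phase that comes to -12.1 kcal/mol.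

Then the third level. The single points yield a 33.9 kcal/mol barrier in electronic energy above the reactant at its lowest located minimum at ωB97X-D/6-311+G(d,p)//B3LYP-D3(BJ)/def2-SVP in the gas phase, and with it a reaction energy in electronic energy between the separate, relaxed molecules of the two sides at ωB97X-D/6-311+G(d,p)//B3LYP-D3(BJ)/def2-SVP in the gas phase that comes to -14.1 kcal/mol. Against the geometry's own level, in electronic energy in the gas phase, the change from B3LYP-D3(BJ)/def2-SVP to ωB97X-D/6-311+G(d,p)//B3LYP-D3(BJ)/def2-SVP raises the barrier, counted from the reactant at its lowest located minimum, by 3.7 kcal/mol.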